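The bonds that have to be made and broken run between the labelled atoms of `CC1(C)C[C@H:2]2[N:1]=[N:4][C@:8]1(C)[N:5]=[N:3]2>>CC1(C)C[CH:2]=[N:1][N:4]=[C:8]1C.[N:3]#[N:5]`. The step drawn here, read from left to right, is a retro-Diels-Alder loss of dinitrogen from the bicyclic adduct of an azine and an alkene. The reactant `CC1(C)C[C@H:2]2[N:1]=[N:4][C@:8]1(C)[N:5]=[N:3]2` has two bridgehead carbons, C2 and C8, joined by three two-atom bridges: N1 and N4 with a double bond between them, N5 and N3 with a double bond between them, and a methylene next to a carbon carrying two methyl groups. C2 bears one hydrogen and the methylene; C8 bears a methyl group and the dimethyl carbon. Two bonds break, C8-N5 and N3-C2, and the bridge of N5 and N3 leaves as dinitrogen, `[N:3]#[N:5]`, with N5-N3 now a triple bond. The other product is `C[C:8]1=[N:4][N:1]=[CH:2]CC1(C)C`, a ring of six atoms. In it, C8-N4 rises to a double bond, C2-N1 rises to a double bond, and N1-N4 drops to a single bond. C8 now carries its methyl group on one carbon-nitrogen double bond, and C2 its hydrogen on the other. On geometries from B3LYP-D3(BJ)/def2-SVP throughout: electronic energies in the gas phase, with barriers from the reactant at its lowest located minimum. This step's barrier reads 11.3 kcal/mol at M06-2X/def2-TZVP and 12.6 kcal/mol at ωB97M-V/def2-TZVP, a move by +1.3 kcal/mol. The 376 steps of its class computed alike show +1.3 kcal/mol in the median for that change, eight of ten between +1.2 kcal/mol and +1.5 kcal/mol: this step lies inside that span. For a next step of this class computed alike, add the class's median to its barrier at M06-2X/def2-TZVP and allow 0.2 kcal/mol either way for the barrier at ωB97M-V/def2-TZVP: of the steps counted, eight of ten or more bear that out. With nothing added this step's barriers at M06-2X/def2-TZVP and at ωB97M-V/def2-TZVP lie 1.3 kcal/mol apart; adding the median gives 12.6 kcal/mol and leaves 0.0 kcal/mol: within the allowance. The 376 steps counted include this step.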